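I begin with the bonds in `CCC[C@:4]1(C)[CH2:6][N:1](C)[C:3]1=O>>CCC[C:4](C)=[CH2:6].C[N:1]=[C:3]=O`. C4-C3 breaks. C6-N1 breaks. That leaves two pairs of atoms still joined. C4-C6 rises to a double bond, and N1-C3 rises to a double bond.

Now I check the structures against that list. The reactant `CCC[C@:4]1(C)[CH2:6][N:1](C)[C:3]1=O` has a ring of four atoms. C4 carries a methyl group and a propyl group. N1 carries a methyl group, C3 carries the carbonyl oxygen, and C6 is a methylene end. On the right, the ring is gone. The alkene `[CH2:6]=[C:4](C)CCC` keeps C4 and C6, and the isocyanate `C[N:1]=[C:3]=O` keeps N1 and C3. Good, every ring atom is accounted for.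

As drawn, from left to right, this step is a [2+2] cycloreversion of a beta-lactam to an alkene and an isocyanate.

That much I can read off the drawing. The height of the saddle point between these ends I cannot read off. How high is it? And what exactly do I mean when I say the barrier? One saddle point can carry several correct numbers. I fix the convention now. Unless the sentence names something else, read every energy as electronic energy at ωB97M-V/def2-TZVP on geometries from B3LYP-D3(BJ)/def2-SVP in the gas phase and every barrier as measured from the reactant at its lowest located minimum.

With that settled, the step carries a 60.2 kcal/mol barrier at ωB97M-V/def2-TZVP//B3LYP-D3(BJ)/def2-SVP in the gas phase, in electronic energy, above the reactant at its lowest located minimum. That is my reference number.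

Next I keep the structures and change only the method. What does each level give for the same saddle point? One set of structures, the saddle point and the minima on both sides as optimised at B3LYP-D3(BJ)/def2-SVP, gives a barrier in electronic energy above the reactant at its lowest located minimum in the gas phase of 58.2 kcal/mol at B3LYP-D3(BJ)/def2-SVP, 59.8 kcal/mol at M06-2X/6-311+G(d,p), 64.9 kcal/mol at PBE0-D3(BJ)/def2-SVP, 62.0 kcal/mol at ωB97X-D/def2-TZVP and 60.2 kcal/mol at ωB97M-V/def2-TZVP.

I now count from the level that made the geometries, one method at a time. Here, going from B3LYP-D3(BJ)/def2-SVP to M06-2X/6-311+G(d,p)//B3LYP-D3(BJ)/def2-SVP, in electronic energy in the gas phase, raises the barrier, counted from the reactant at its lowest located minimum, by 1.6 kcal/mol. Next, going from B3LYP-D3(BJ)/def2-SVP to ωB97X-D/def2-TZVP//B3LYP-D3(BJ)/def2-SVP, in electronic energy in the gas phase, raises the barrier, counted from the reactant at its lowest located minimum, by 3.8 kcal/mol. Then, going from B3LYP-D3(BJ)/def2-SVP to PBE0-D3(BJ)/def2-SVP//B3LYP-D3(BJ)/def2-SVP, in electronic energy in the gas phase, raises the barrier, counted from the reactant at its lowest located minimum, by 6.7 kcal/mol.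

I keep all five numbers side by side and move on. Where does the step lead? One ring stands on the left and two separate molecules stand on the right. I take that gap at two levels.

The path has a reaction energy of 11.4 kcal/mol at B3LYP-D3(BJ)/def2-SVP in the gas phase, in electronic energy, between the minima at the two ends of the path.

It also has a reaction energy of 13.3 kcal/mol at ωB97M-V/def2-TZVP//B3LYP-D3(BJ)/def2-SVP in the gas phase, in electronic energy, between the minima at the two ends of the path.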